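`CC(=O)OCc1cccc(-[c:6]2[n:5][s:7][c:1](=O)[o:4]2)c1`

On C6 of the reactant sits a benzene ring, and in the meta position to C6 that ring carries a methylene group whose oxygen belongs to an acetate ester; the reaction as drawn is `CC(=O)OCc1cccc(-[c:6]2[n:5][s:7][c:1](=O)[o:4]2)c1>>CC(=O)OCc1cccc([C:6]#[N+:5][S-:7])c1.O=[C:1]=[O:4]`. The step drawn here, read from left to right, is a loss of carbon dioxide from a 1,3,4-oxathiazol-2-one to a nitrile sulfide.

The reactant `CC(=O)OCc1cccc(-[c:6]2[n:5][s:7][c:1](=O)[o:4]2)c1` is built around a five-membered ring of C6, N5, S7, C1 and O4. In this ring N5 and O4 flank C6, while S7 and O4 flank C1. C6 has the benzene ring as its one partner outside the ring, and C1 bears an exocyclic carbonyl oxygen. N5 and S7 carry no substituent outside the ring, and the reactant as drawn has no formal charges. Two bonds break, C6-O4 and S7-C1, and they lie on opposite sides of O4 and C1 in the ring. Of the five ring atoms, C6, N5 and S7 end up in one product and C1 and O4 in the other. No bond forms between atoms that stand apart in the reactant. The larger fragment is `CC(=O)OCc1cccc([C:6]#[N+:5][S-:7])c1`, an open chain of C6, N5 and S7 attached to the benzene ring. In this product C6-N5 rises to a triple bond, N5 carries a formal positive charge, and S7, bonded to N5 alone, carries a formal negative charge. The smaller fragment is `O=[C:1]=[O:4]`, with C1 as its central carbon between O4 and the former carbonyl oxygen. Here C1-O4 rises to a double bond.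

The energies are electronic, in the gas phase; one set of geometries, optimised at B3LYP-D3(BJ)/def2-SVP, serves both levels; each reaction energy is taken between the separate, relaxed molecules of the two sides. This step's reaction energy is 9.8 kcal/mol at B3LYP/def2-SVP and 14.7 kcal/mol at B3LYP-D3(BJ)/def2-SVP; that is a shift of +4.9 kcal/mol. Among the 261 steps counted for this class, the shift has its median at +4.8 kcal/mol; +4.5 kcal/mol to +5.3 kcal/mol holds eight of ten; this step is among those counted and lies inside that span. As to a further step of the class, its reaction energy at B3LYP/def2-SVP plus 4.8 kcal/mol stands for the one at B3LYP-D3(BJ)/def2-SVP, allowing 0.5 kcal/mol, as far as that span reaches from the median; what the margin covers is the shift's spread among the counted steps, not the error of either level. Applied to this step, the rule turns 9.8 kcal/mol into 14.6 kcal/mol (plus 4.8 kcal/mol), against 14.7 kcal/mol at B3LYP-D3(BJ)/def2-SVP; 0.1 kcal/mol apart, inside the margin.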